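I start where the forecaster started, with nothing but the drawn structures. The reactant is `CCCN=C=N`, with labels `C[CH2:8][CH2:4][N:5]=C=N`. The products are `CC` and `[CH-:4]=[N+:5]=C=N`. The forecaster thought at once of an elimination at one carbon, in which C4 would give up two partners and keep an electron pair.

I check the bookkeeping myself. C4 carries H4 and is joined to C8 and to N5. C8-H4 forms. C4-H4 breaks. C8-C4 breaks. C8, C4 and H4 make a ring of three atoms at the saddle point. That much is plain from the drawing.

Now the reasoning toward the guesses. The forecaster pictured H4 bridging C4 and C8 while the carbon-carbon bond stretches. The forecaster reasoned that two sigma bonds would be given up for only one in return. It reasoned that the fragment left behind would be costly to make. The forecaster held that N5 could ease this by lending its lone pair to C4, but it thought that this help would stay limited. The barrier was expected to be that of a costly fragmentation. On geometry, the forecaster argued that C8-C4 would have to be largely broken so that the hydrogen could finish its move. It expected C4-H4 to be clearly stretched as well. The forecaster concluded that the transition state would be late.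

I commit to that as the expectation and move on to the calculation.

Geometry comes next. At the start the calculation gives C8-C4 at 1.53 Å at the reactant end of the path and C4-H4 at 1.10 Å. At the saddle point it gives lengths of 1.24 Å for C8-H4 and 1.33 Å for C4-H4 and 1.97 Å for C8-C4 at the transition state. The new bond ends as C8-H4 at 1.10 Å at the product end of the path. For the saddle point the calculation gives a single imaginary frequency of 945i cm-1.

What moves in that mode? The calculation finds that of the stretching of the three forming and breaking bonds in the imaginary mode, C8-H4 makes up 46%. For the heavy-atom pair, of the stretching of the three forming and breaking bonds in the imaginary mode, C8-C4 makes up 15%.

How far have the bonds gone? A convention is needed here: by bond order is meant the Wiberg bond order in the IAO basis, by charge the IAO charge, at B3LYP-D3(BJ)/def2-SVP. The calculation gives a bond order of 0.51 for C8-H4 at the transition state, a bond order of 0.41 for C4-H4 and a bond order of 0.43 for C8-C4. The link to nitrogen shows a bond order of 1.22 for C4-N5. Averaged over the ring, the three forming and breaking bonds have made 55% of their change in bond order on average. As for the course of the path, the path has a single stage.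

I look at the charge on C4 too. The calculation gives C4 with a charge of -0.12 e at the reactant end of the path. Then it gives C4 with a charge of -0.32 e at the transition state.

Now the energy. One more convention: what follows is electronic energy at ωB97M-V/def2-TZVP on geometries from B3LYP-D3(BJ)/def2-SVP in the gas phase wherever nothing else is named, with each barrier counted from the minimum at the reactant end of the path. The calculation gives a barrier of 101.0 kcal/mol in electronic energy above the minimum at the reactant end of the path at ωB97M-V/def2-TZVP//B3LYP-D3(BJ)/def2-SVP in the gas phase. Across the whole step it gives a reaction energy of 72.2 kcal/mol in electronic energy between the minima at the two ends of the path at ωB97M-V/def2-TZVP//B3LYP-D3(BJ)/def2-SVP in the gas phase.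

Now I go through the guesses one by one. On the height of the climb: the blind forecast of 82.0 kcal/mol for the barrier in electronic energy above the minimum at the reactant end of the path at ωB97M-V/def2-TZVP//B3LYP-D3(BJ)/def2-SVP in the gas phase came out 19.0 kcal/mol too low. On the bond from C4 to hydrogen: the blind forecast of 1.40 Å for C4-H4 at the transition state came out 0.07 Å too long, which counts as a hit. On the carbon-carbon distance: the forecast of 2.15 Å for C8-C4 came out 0.18 Å too long. On the place of the saddle point along the path: the blind forecast that the transition state would be late does not hold: the saddle point is central.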